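Look at this case the way the forecaster did: you get the structures, the bonds that change, the level, the medium and what is asked, and you get no number from the calculation. No energy, no length, no charge. Here is what you have in front of you: `FC(F)(F)[C:5]([CH:8]=[CH2:9])=[CH2:6].COC(=O)[C:4](Br)=[CH2:7]>>COC(=O)[C@:4]1(Br)[CH2:6][C:5](C(F)(F)F)=[CH:8][CH2:9][CH2:7]1`. As drawn, from left to right, this step is a Diels-Alder reaction. Partner A is `[CH2:9]=[CH:8][C:5](=[CH2:6])C(F)(F)F`, which bears C5, C6, C8 and C9, and partner B is `[CH2:7]=[C:4](Br)C(=O)OC`, which bears C4 and C7.

What can you read off the drawing? C9-C7 forms and C6-C4 forms, and these two new bonds close a six-membered ring. C8-C5 rises to a double bond, while C9-C8, C5-C6 and C7-C4 each drop to a single bond. C5 carries the trifluoromethyl group. C4 carries both bromine and the ester group, and C7 is a bare methylene end.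

What did the forecaster make of that? The forecaster reasoned that the trifluoromethyl group would draw density away from partner A. It reasoned that the ester group and the bromine would do the same to partner B. The forecaster concluded that neither partner would be a good donor and that the orbital gap would stay wide. It expected a barrier toward the high end. That barrier should climb further with the entropic cost of bringing two molecules into one ordered arrangement.

And the two new bonds? The forecaster expected C6-C4 to stay long because C4 bears both bromine and the ester group. It thought that the developing charge would be better stabilised at C4. It expected C9-C7 to be well advanced at the bare methylene of C7. The forecaster concluded from the average of the two bonds that the transition state would be central.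

Now to the calculation, and to the height of the climb. What follows is free energy (low modes after Grimme, 1 atm) at ωB97M-V/def2-TZVP on geometries from B3LYP-D3(BJ)/def2-SVP in the gas phase wherever nothing else is named, with each barrier counted from the separated molecules. In the calculation, keeping the structures of the saddle point and of the minima on both sides as B3LYP-D3(BJ)/def2-SVP gave them, the barrier in free energy (low modes after Grimme, 1 atm) above the separated molecules in the gas phase is 23.2 kcal/mol at B3LYP-D3(BJ)/def2-SVP, 23.0 kcal/mol at B3LYP-D3(BJ)/6-31G(d), 21.7 kcal/mol at PBE0-D3(BJ)/def2-SVP, 32.5 kcal/mol at ωB97X-D/def2-TZVP and 30.9 kcal/mol at ωB97M-V/def2-TZVP. The blind forecast of 30.0 kcal/mol for the barrier in free energy (low modes after Grimme, 1 atm) above the separated molecules at ωB97M-V/def2-TZVP//B3LYP-D3(BJ)/def2-SVP in the gas phase was 0.9 kcal/mol too low, which counts as a hit.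

Where does the step end up? The calculation comes to a reaction energy of -33.6 kcal/mol in free energy (low modes after Grimme, 1 atm) between the separate, relaxed molecules of the two sides at ωB97M-V/def2-TZVP//B3LYP-D3(BJ)/def2-SVP in the gas phase. And the frontier orbitals of the two partners? The gap from the HOMO of partner A to the LUMO of partner B at B3LYP-D3(BJ)/def2-SVP, 5.5 eV, and the gap from the HOMO of partner B to the LUMO of partner A at B3LYP-D3(BJ)/def2-SVP, 5.7 eV, are about the same.

What kind of point is the saddle? It has a single imaginary frequency of 453i cm-1. How long are the two forming bonds there? The optimised structure has C9-C7 at 2.10 Å at the transition state. The forecast of 2.15 Å for C9-C7 was 0.05 Å too long, which counts as a hit. For the bond at C4, the calculation finds C6-C4 at 2.48 Å. The forecast of 2.58 Å for C6-C4 was 0.10 Å too long, which counts as a hit.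

You can also ask how far the electrons have moved, and for that you need a scale. Charges are IAO charges and bond orders are Wiberg bond orders in the IAO basis, at B3LYP-D3(BJ)/def2-SVP. The saddle point carries a C9-C7 bond order of 0.44 at the transition state and a C6-C4 bond order of 0.24. C9-C7 stands at 44% of its change in bond order, and C6-C4 stands at 24% of its change in bond order. How much charge has passed between the partners? Partner A has given up 0.09 e of charge at the transition state, and partner B has taken up 0.09 e of charge at the transition state. What does the average look like? The two forming bonds have made 34% of their change in bond order on average at the transition state. The blind forecast that the transition state would be central does not hold: this is an early transition state.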